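`C[C@@:1]12CC[C@@H:6]([CH:7]=[N:4]1)[N:8]=[N:5]2>>C[C:1]1=[N:4][CH:7]=[CH:6]CC1.[N:8]#[N:5]`

`C[C@@:1]12C[C@@H](C(F)(F)C(F)(F)F)[C@@H:6]([CH:7]=[N:4]1)[N:8]=[N:5]2>>C[C:1]1=[N:4][CH:7]=[CH:6][C@H](C(F)(F)C(F)(F)F)C1.[N:8]#[N:5]`

The two reactions shown share their class: either one, taken from left to right as drawn, is a retro-Diels-Alder loss of dinitrogen from the bridged adduct of an azine and an alkene or allene.

A single substituent separates the two reactions: on the ring carbon bonded to C6, the hydrogen member has a hydrogen where the pentafluoroethyl member has a pentafluoroethyl group. The left-hand side of each reaction is one bicyclic molecule with C1 and C6 as its bridgeheads, and C1 bears a methyl group. Three two-atom bridges join these bridgeheads: N4 and C7, linked by a double bond; N5 and N8, linked by a double bond; and two saturated carbons. The right-hand side of each reaction is two molecules: a six-membered ring holding C1, N4, C7, C6 and the two saturated carbons, and dinitrogen, made up of N5 and N8.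

In both members, C1-N5 breaks and N8-C6 breaks. C1-N4 rises to a double bond, and C6-C7 rises to a double bond. N5-N8 rises to a triple bond, while C7-N4 drops to a single bond.

In the pentafluoroethyl member, the group stands on a carbon next to C6 on the left-hand side, where C6 is a bridgehead. On the right-hand side it stands on that same carbon, next to C6, which now carries the double bond to C7.

Right-hand side less left-hand side, taken between the separate, relaxed molecules of the two sides: that is either member's reaction energy; the four reaction energies are electronic energies, computed at B3LYP-D3(BJ)/def2-SVP; the same structures, those optimised in the gas phase, are used in both media; reaction energies are ranked with their signs, the more negative being the lower, and not ranked at 1.0 kcal/mol or less apart.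

The reaction energies in the gas phase are -31.6 kcal/mol (the hydrogen member) and -32.3 kcal/mol (the pentafluoroethyl member): too close to call, the difference being 0.7 kcal/mol.

The hydrogen member has a reaction energy of -29.0 kcal/mol in a conductor-like polarizable continuum model of acetonitrile, the pentafluoroethyl member one of -30.7 kcal/mol; the difference comes to 1.7 kcal/mol, and the lower value belongs to the pentafluoroethyl member.

The difference, the pentafluoroethyl member's reaction energy less the hydrogen member's, is itself a reaction energy: that of a formal exchange, the pentafluoroethyl member's reaction run forwards and the hydrogen member's run backwards.

From the gas phase to the conductor-like model of acetonitrile, +2.6 kcal/mol is the shift of the hydrogen member's reaction energy and +1.6 kcal/mol that of the pentafluoroethyl member's; that takes the difference from -0.7 kcal/mol to -1.7 kcal/mol: a change of 1.0 kcal/mol.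

For this class the count runs over 416 pairs, which draw on 385 reactions: signs aside, the median is 2.4 kcal/mol for a reaction energy's shift and 0.3 kcal/mol for a difference's change, and 0.7 kcal/mol bounds the change in eight pairs out of ten; a lower member is named in the gas phase in 191 pairs; in the conductor-like model of acetonitrile that member stays lower in 157, gives way in none, and the call is too close in 34; this pair is one of the pairs counted for the class.

For a pair of the class that was not counted, the difference in the gas phase serves as the estimate in the conductor-like model of acetonitrile, to within 0.7 kcal/mol eight times out of ten; the lower member stays the lower in 157 of 191 pairs that can be ranked; for a single reaction energy the median shift is 2.4 kcal/mol: at least twice a difference's 0.3 kcal/mol; agreement between the two settings is counted; the accuracy of the continuum model is a separate matter.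

In this pair the difference changes by 1.0 kcal/mol, outside the rule's 0.7 kcal/mol; and a ranking is possible in the conductor-like model of acetonitrile (the pentafluoroethyl member lower) but not in the gas phase.

How often such an estimate holds was counted on some computed cases of the class; for further cases it may hold less often.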